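Look at what the forecaster had in front of it. It could see the structures, the bonds that change, the level and the medium, and it could see no number from the calculation. You start from the same place. Here is the reaction as drawn: `O=c1o[cH:4][cH:1][cH:9][cH:7]1.CS[C:6](C)=[CH2:2]>>CS[C@:6]1(C)[C@H:7]2C(=O)O[C@H:4]([CH:1]=[CH:9]2)[CH2:2]1`. As drawn, from left to right, this step is a Diels-Alder reaction of a 2-pyrone with an alkene. Partner A is `O=c1[cH:7][cH:9][cH:1][cH:4]o1`, which bears C1, C4, C7 and C9, and partner B is `[CH2:2]=[C:6](C)SC`, which bears C2 and C6.

What can you read off? Partner A is a six-membered ring with one ring oxygen and a carbonyl group. C4 is bonded to that ring oxygen, and C7 is bonded to the carbonyl carbon. Partner B has a methylene end, C2, and a substituted end, C6, which carries a methyl group and a methylthio group. Two bonds form, C7-C6 and C4-C2, and they give a bicyclic product.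

What did the forecaster make of this? It reasoned that the methylthio group would donate into the double bond. That should make C2 the nucleophilic end of partner B and leave C6 as the end that would carry positive charge. The forecaster argued that the carbonyl group would withdraw electrons through the ring. C4 should then be the most electrophilic end of partner A, and C7 should be the nucleophilic one. From this pairing the forecaster expected C2 to bond to C4, with C4-C2 well advanced at the transition state. It expected C7-C6 to lag far behind, since that bond would join a quaternary carbon to the ring carbon beside the carbonyl group.

How high should the barrier be? The forecaster reasoned that partner A would have to give up its ring delocalization, and that this would cost energy. It reasoned that the match between the two partners would bring that cost down, and that the barrier would come from this balance. The forecaster concluded that the transition state would be central, with one bond substantially formed and the other barely begun.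

Now the calculation, and you take the geometry to begin with. Look at C4-C2. The computed structures have C4-C2 measuring 1.54 Å at the product end of the path and C4-C2 measuring 1.86 Å at the transition state. The forecast of 2.05 Å for C4-C2 was 0.19 Å too long.

What about the second new bond? Here you meet C7-C6 measuring 1.57 Å at the product end of the path and C7-C6 measuring 2.95 Å at the transition state. The forecast of 2.60 Å for C7-C6 was 0.35 Å too short.

Now for the bond orders. Charges are IAO charges and bond orders are Wiberg bond orders in the IAO basis, at B3LYP-D3(BJ)/def2-SVP. Begin inside partner A. Its ring shows a bond order of 1.47 for C9-C1 at the transition state, a bond order of 1.42 for C7-C9 and a bond order of 1.23 for C1-C4. In partner B, the old double bond has a bond order of 1.35 for C6-C2.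

And the two bonds being made? The saddle point carries a bond order of 0.58 for C4-C2 and a bond order of 0.16 for C7-C6. How far along is that? C4-C2 has covered 59% of the way to its product bond order, and C7-C6 has covered 17% of the way to its product bond order. The two forming bonds have made 38% of their change in bond order on average. The blind forecast that the transition state would be central does not hold: the transition state is early.

And the course of the path? Along the path the bonds change in one stage, and along the path C4-C2 changes before C7-C6.

Which pair of frontier orbitals lies closer? The gap from the HOMO of partner A to the LUMO of partner B at B3LYP-D3(BJ)/def2-SVP, 6.8 eV, is larger than the gap from the HOMO of partner B to the LUMO of partner A at B3LYP-D3(BJ)/def2-SVP, 3.9 eV.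

Next you want the energies. Energies are given in electronic energy at PBE0-D3(BJ)/def2-TZVP//B3LYP-D3(BJ)/def2-SVP in the gas phase and a barrier is counted from the separated molecules, unless something else is named. Where does the product lie relative to the two starting molecules? The two sides differ by a reaction energy that comes to -28.7 kcal/mol in electronic energy between the separate, relaxed molecules of the two sides at PBE0-D3(BJ)/def2-TZVP//B3LYP-D3(BJ)/def2-SVP in the gas phase.

What does it cost to reach the saddle point? Split it into the two distorted partners and their interaction. The electronic distortion energy of partner B at B3LYP-D3(BJ)/def2-SVP in the gas phase, 12.9 kcal/mol, is smaller than that of partner A, 21.2 kcal/mol. The 21.2 kcal/mol of electronic energy to distort partner A, the 12.9 kcal/mol of electronic energy to distort partner B and the electronic interaction energy of -21.8 kcal/mol between them add up to the barrier of 12.3 kcal/mol in electronic energy above the separated molecules at B3LYP-D3(BJ)/def2-SVP in the gas phase.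

For the step as a whole, the calculation gives a barrier that comes to 12.6 kcal/mol in electronic energy above the separated molecules at PBE0-D3(BJ)/def2-TZVP//B3LYP-D3(BJ)/def2-SVP in the gas phase. The blind forecast of 19.0 kcal/mol for the barrier in electronic energy above the separated molecules at PBE0-D3(BJ)/def2-TZVP//B3LYP-D3(BJ)/def2-SVP in the gas phase was 6.4 kcal/mol too high.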